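`c1ccc([N+:5](=[CH2:6])[O-:9])cc1.CC[C:4]#[CH:7]`

Notes to self, starting from the drawing. N5 carries the phenyl ring and the formal positive charge, O9 sits on N5 with the formal negative charge, and C6 is a bare methylene end. On the other molecule, C7 is the terminal carbon with its one hydrogen, and C4 carries the ethyl group.

The step as drawn: `c1ccc([N+:5](=[CH2:6])[O-:9])cc1.CC[C:4]#[CH:7]>>CC[C:4]1=[CH:7][O:9][N:5](c2ccccc2)[CH2:6]1`

As drawn, from left to right, this step is a 1,3-dipolar cycloaddition of a nitrone to an alkyne.

Two bonds form, C6-C4 and O9-C7. C6-N5 drops to a single bond. The product ring holds five atoms, and C4 and C7 are still joined by a double bond.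

What would one expect from the structures alone? The forecaster reasoned that the phenyl group on N5 would stabilise the reactant and slightly raise the barrier. The forecaster judged that the ethyl group on C4 would have a small effect. The forecaster expected the alkyne to react less readily than a comparable alkene, because the linear alkyne would have to bend on the way up. On the energy of reaction, the forecaster reasoned that two new sigma bonds would replace the weak second pi bond of the alkyne. It expected a strongly downhill step.

Now the energies: what follows is electronic energy at ωB97M-V/def2-TZVP on geometries from B3LYP-D3(BJ)/def2-SVP in the gas phase, with each barrier counted from the separated molecules, wherever nothing else is named. To get from the two molecules to the ring, the step has to cross a 12.1 kcal/mol barrier at ωB97M-V/def2-TZVP//B3LYP-D3(BJ)/def2-SVP in the gas phase, in electronic energy, above the separated molecules. The blind forecast of 17.0 kcal/mol for the barrier in electronic energy above the separated molecules at ωB97M-V/def2-TZVP//B3LYP-D3(BJ)/def2-SVP in the gas phase proved 4.9 kcal/mol too high.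

Where does the count start? The two partners also form a complex, and that gives a second zero. Starting there, the step faces a 16.8 kcal/mol barrier at ωB97M-V/def2-TZVP//B3LYP-D3(BJ)/def2-SVP in the gas phase, in electronic energy, above the complex of the two partners. The level of the geometries gives its own gap between the two zeros. Counted from the complex of the two partners the barrier in electronic energy at B3LYP-D3(BJ)/def2-SVP in the gas phase is 6.7 kcal/mol higher than counted from the separated molecules. The depth of the complex is no sharp number here: in a double-zeta basis close partners borrow each other's basis functions, and that lowers both the complex and the transition state by a few kcal/mol against the separated molecules.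

Next, keep the geometries fixed and change the functional and the basis. On the geometries optimised at B3LYP-D3(BJ)/def2-SVP, the saddle point's and those of the minima on both sides, the barrier in electronic energy above the separated molecules in the gas phase comes to 6.9 kcal/mol at B3LYP-D3(BJ)/def2-SVP, 11.1 kcal/mol at B3LYP-D3(BJ)/def2-TZVP, 13.1 kcal/mol at M06-2X/def2-TZVP, 9.2 kcal/mol at PBE0-D3(BJ)/def2-TZVP and 12.1 kcal/mol at ωB97M-V/def2-TZVP. Going through the shifts one at a time: with B3LYP-D3(BJ)/def2-SVP as the reference, B3LYP-D3(BJ)/def2-TZVP//B3LYP-D3(BJ)/def2-SVP gives a barrier, counted from the separated molecules, that is 4.2 kcal/mol higher, in electronic energy in the gas phase. The next one: with B3LYP-D3(BJ)/def2-SVP as the reference, M06-2X/def2-TZVP//B3LYP-D3(BJ)/def2-SVP gives a barrier, counted from the separated molecules, that is 6.2 kcal/mol higher, in electronic energy in the gas phase. And the remaining one: with B3LYP-D3(BJ)/def2-SVP as the reference, PBE0-D3(BJ)/def2-TZVP//B3LYP-D3(BJ)/def2-SVP gives a barrier, counted from the separated molecules, that is 2.3 kcal/mol higher, in electronic energy in the gas phase.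

Last, where the step leads. The path ends at a reaction energy of -46.9 kcal/mol at ωB97M-V/def2-TZVP//B3LYP-D3(BJ)/def2-SVP in the gas phase, in electronic energy, between the minima at the two ends of the path. The same two minima also carry a reaction energy of -46.8 kcal/mol at B3LYP-D3(BJ)/def2-SVP in the gas phase, in electronic energy, between the minima at the two ends of the path. The separated species show a reaction energy of -51.6 kcal/mol at ωB97M-V/def2-TZVP//B3LYP-D3(BJ)/def2-SVP in the gas phase, in electronic energy, between the separate, relaxed molecules of the two sides. The blind forecast of -44.0 kcal/mol for the reaction energy in electronic energy between the separate, relaxed molecules of the two sides at ωB97M-V/def2-TZVP//B3LYP-D3(BJ)/def2-SVP in the gas phase proved 7.6 kcal/mol too high.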